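In ketene, `O=[C:2]=[CH2:8]`, the methylene end C8, with two hydrogens, is joined by a double bond to C2, which also bears a doubly bonded oxygen. In methylketene, `CC=[C:6]=[O:4]`, C6 carries O4 by a double bond, and next to C6 stands a carbon with a methyl group and one hydrogen. The product side holds a single molecule, `C/C=[C:6]1/[CH2:8][C:2](=O)[O:4]1`. The step drawn here, read from left to right, is a [2+2] cycloaddition of two ketenes to a 4-alkylidene beta-lactone (the diketene type). Two bonds are new in the product: C8-C6 forms and C2-O4 forms. C8-C2 drops to a single bond, and C6-O4 drops to a single bond. In the product ring, C8 is a methylene carbon between C6 and C2. C2 is the lactone carbonyl carbon, with its oxygen outside the ring. O4 is the ring oxygen, bonded to C2 and C6. At C6 a double bond lies outside the ring, to the carbon with the methyl group and one hydrogen. Each reaction energy is taken between the separate, relaxed molecules of the two sides; the energies are electronic, in the gas phase; the geometries come from B3LYP-D3(BJ)/def2-SVP and stay the same at both levels. The reaction energy of this step is -29.6 kcal/mol at B3LYP-D3(BJ)/def2-SVP, -23.4 kcal/mol at B3LYP-D3(BJ)/def2-TZVP: a shift of +6.2 kcal/mol. In this class, with 134 steps counted, the median shift is +6.4 kcal/mol, with eight of ten between +5.9 kcal/mol and +7.2 kcal/mol; not among those counted, this step lies inside that span. As to a further step of the class, the estimate of the reaction energy at B3LYP-D3(BJ)/def2-TZVP is the value at B3LYP-D3(BJ)/def2-SVP plus 6.4 kcal/mol; 0.8 kcal/mol is the margin, as far as that span reaches from the median; the margin is on the shift between the two levels alone, not on how accurate either level is. For this step the rule yields -29.6 kcal/mol plus 6.4 kcal/mol, that is -23.2 kcal/mol; the value computed at B3LYP-D3(BJ)/def2-TZVP is -23.4 kcal/mol, a gap of 0.2 kcal/mol, inside the margin. For steps of this kind the more reliable ωB97M-V/def2-TZVP puts the reaction energy about 7 kcal/mol lower than B3LYP-D3(BJ)/def2-TZVP does, which would make it about -30 kcal/mol for this step.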